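Begin at the reactant end, where every bond is still as drawn. The reactant is `N#C[C@H:5]1C[CH:4]=[CH:8][CH:7]=[CH:1]1`, a six-membered ring with a cyano group on C5. C5 also carries the hydrogen H5. Going round the ring from C5 one meets C1, C7, C8 and C4, and then one unlabelled methylene carbon that leads back to C5. The double bonds are drawn between C1 and C7 and between C8 and C4. The product is `N#C[C:5]1=[CH:1][CH:7]=[CH:8][CH2:4]C1`. Here the former H5 stands on C4, and the cyano group is still on C5.

What has to happen can be read from the two drawings. H5-C5 breaks. H5-C4 forms. C5-C1 rises to a double bond, and so does C7-C8. C1-C7 drops to a single bond, and so does C8-C4. The whole change is `N#C[C@H:5]1C[CH:4]=[CH:8][CH:7]=[CH:1]1>>N#C[C:5]1=[CH:1][CH:7]=[CH:8][CH2:4]C1`.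

A sceptic has several things to ask. Does H5 leave C5 and only then bind to C4, or do both changes run side by side? Where on the path does the transition state lie? How high is the barrier? None of this can be read from the drawings, and each question needs a number.

Two conventions come ahead of the numbers. On what a bond order means, charges are IAO charges and bond orders are Wiberg bond orders in the IAO basis. On the energies, barriers are counted from the minimum at the reactant end of the path; unless something else is named they are given in electronic energy, in the gas phase, at B3LYP-D3(BJ)/def2-SVP.

Now follow H5 on its way. What must be known on the climb is how H5 stands to each of its two carbons and what that costs: at 30% of the stretch of the path in which the bonds change the electronic energy at B3LYP-D3(BJ)/def2-SVP in the gas phase is 30.7 kcal/mol above the minimum at the reactant end of the path, with H5-C4 at 1.74 Å (bond order 0.16), H5-C5 at 1.27 Å (0.69).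

The next thing to look for is the top of the path. On its place, the transition state lies at 49% of the stretch of the path in which the bonds change. The height of that top is the next question. The path's own level puts it at a barrier of 38.9 kcal/mol in electronic energy above the minimum at the reactant end of the path at B3LYP-D3(BJ)/def2-SVP in the gas phase. A single-point energy on the same geometry yields a barrier of 42.1 kcal/mol in electronic energy above the minimum at the reactant end of the path at ωB97M-V/def2-TZVP//B3LYP-D3(BJ)/def2-SVP in the gas phase.

Beyond the top, the same two distances from H5 are the thing to watch, now on the way to the product. Near the product end, at 92% of the stretch of the path in which the bonds change the electronic energy at B3LYP-D3(BJ)/def2-SVP in the gas phase is 15.5 kcal/mol above the minimum at the reactant end of the path, with H5-C4 at 1.14 Å (bond order 0.85), H5-C5 at 1.99 Å (0.05).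

That leaves the question of sequence. For the two bonds to H5 the calculation finds that along the path H5-C5 and H5-C4 change together.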